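On the left of `C/[N:6]=[C:9](\c1cccnc1)[O:7][c:3]1ccccc1>>C[N:6]([C:9](c1cccnc1)=[O:7])[c:3]1ccccc1`, the groups on the reacting atoms can be read straight off the drawing. N6 carries a methyl group and stands in a double bond to C9. C9 carries a pyridine ring, joined through a ring carbon that lies one atom away from the ring nitrogen, and C9 is also bonded to O7. O7 links C9 to C3, and C3 is the carbon through which a phenyl group is attached. The starting material is an imidate whose oxygen bears that phenyl group. The neighbours of C3 in the phenyl ring are two ring carbons, each with its hydrogen, and the phenyl ring has no other substituent. The pyridine ring has none either. On the right stands an amide. N6 now carries three groups: the methyl group, the phenyl group through C3, and the carbonyl carbon C9. C9 keeps its pyridine ring and stands in a double bond to O7.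

The step drawn here, read from left to right, is a Chapman rearrangement.

Now the bookkeeping, atom by atom. Four labelled atoms take part: C3, N6, O7 and C9. None of them bears a hydrogen on either side, and neither side shows a formal charge. The two molecules are isomers: nothing enters and nothing leaves. The new bond C3-N6 forms, and C3-O7 breaks. At C3, the carbon swaps one partner for another: oxygen goes, nitrogen comes. The phenyl group thus moves from O7 to N6, with its ring intact. At C9, the bonds to oxygen and nitrogen trade roles. O7-C9 rises to a double bond, and C9-N6 drops to a single bond. The double bond therefore sits toward N6 on the left and toward O7 on the right. The methyl group stays on N6 throughout, and the pyridine ring stays on C9. A chemist tracing this step with a pencil has one bond formed, one broken and two changed in order, all among those four atoms.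

A bond's progress is the share made of its change in Wiberg bond order from end to end of the path; the energies, electronic, in the gas phase, at B3LYP-D3(BJ)/def2-SVP, count from the minimum at the reactant end of the path. This step's barrier is 40.0 kcal/mol and its reaction energy -17.7 kcal/mol. At the saddle point C3-N6 measures 1.83 Å (bond order 0.51) and C3-O7 measures 1.70 Å (bond order 0.57). There the two forming and breaking bonds have come 46% of their way on the mean; in its class, 111 steps computed alike, the median is 46% and eight of ten lie between 45% and 47%: this step lies at that median. Up to a reaction energy of -18.7 kcal/mol, their median, these steps make up the more downhill half, with saddle points at a median of 46%; the other half at 46%: within a point of each other: in this class the two halves do not part; this step is of the less downhill half. Its class beside two others computed alike, in the order of their median reaction energies; each gives that median and the median of how far the bonds have come at the saddle points: 3,859 steps of the kind a Diels-Alder reaction: -34.9 kcal/mol, 35%; this step's own class, 111 steps: -18.7 kcal/mol, 46%; 181 steps of the kind a retro-Diels-Alder loss of an alkyne from a 7-oxanorbornadiene to a furan: +11.1 kcal/mol, 60%. A next step of this step's class has one point to allow for around the class's median: eight of ten or more of its steps keep within that.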